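What the forecaster had before it in this case was limited: the structures, the bonds that change, the level, the medium and the question asked, and none of the numbers of the calculation. The step in question is `C/[N:5]=[N+:8](\C)[N-:4]C(=O)C(F)(F)F.CO/[CH:1]=[CH:7]/C>>CO[C@H:1]1[N:4](C(=O)C(F)(F)F)[N:8](C)[N:5](C)[C@@H:7]1C`. The step drawn here, read from left to right, is a 1,3-dipolar cycloaddition of an azimine to an alkene. Partner A is `C/[N:5]=[N+:8](\C)[N-:4]C(=O)C(F)(F)F`, which bears N4, N5 and N8, and partner B is `C/[CH:7]=[CH:1]/OC`, which bears C1 and C7.

In partner A, N5 bears a methyl group and is double-bonded to N8, which bears the second methyl group and the formal positive charge. N4 carries the formal negative charge and the trifluoroacetyl group. In partner B the double bond joins C1, which bears the methoxy group, to C7, which bears a methyl group. N5-C7 and N4-C1 form, and a five-membered ring closes.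

The forecaster reasoned that the methoxy group on C1 would make C7 the nucleophilic carbon and let C1 bear positive character. It reasoned that the trifluoroacetyl group on N4 would make the whole dipole electron-poor. The forecaster expected N5 to be the terminus best able to accept electron density from C7. The forecaster expected N5-C7 to be noticeably shorter than N4-C1 at the transition state. The forecaster reasoned that the electronic complementarity of the partners should keep the barrier above the complex down. The forecaster concluded that the transition state should sit early on the path because both forming bonds would still be long and the carbons would need little pyramidalization.

The optimised transition state has a single imaginary frequency of 314i cm-1. Along the path the bonds change in one stage. Its geometry has an N5-C7 distance of 2.05 Å at the transition state. The forecast of 2.08 Å for N5-C7 came out 0.03 Å too long, which counts as a hit. Across the ring stands an N4-C1 distance of 2.37 Å. The forecast of 2.35 Å for N4-C1 came out 0.02 Å too short, which counts as a hit. The finished ring has an N5-C7 distance of 1.46 Å at the product end of the path and an N4-C1 distance of 1.50 Å.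

Next comes the electronic description of the saddle point, where the charges are IAO charges and the bond orders are of Wiberg's kind, in the IAO basis, at B3LYP-D3(BJ)/def2-SVP. Within the two partners the calculation has a bond order of 1.31 for N5-N8 at the transition state, a bond order of 1.39 for C7-C1 and a bond order of 1.13 for N8-N4. The new contacts show a bond order of 0.43 for N5-C7 and a bond order of 0.23 for N4-C1. N5-C7 stands at 44% of its change in bond order, and N4-C1 stands at 26% of its change in bond order. The two forming bonds have made 35% of their change in bond order on average. The blind forecast that the transition state would be early holds: this is an early transition state.

The frontier orbitals of the two molecules come next. The gap from the HOMO of partner A to the LUMO of partner B at B3LYP-D3(BJ)/def2-SVP, 7.9 eV, is larger than the gap from the HOMO of partner B to the LUMO of partner A at B3LYP-D3(BJ)/def2-SVP, 3.5 eV. At the saddle point, partner B has given up 0.24 e of charge at the transition state, and partner A has taken up 0.24 e of charge at the transition state.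

That leaves the energies, and here unless something else is named, an energy here is an electronic energy at ωB97M-V/def2-TZVP on geometries from B3LYP-D3(BJ)/def2-SVP in the gas phase, and a barrier is counted from the complex of the two partners. This step's numbers are for its endo transition state. Endo and exo go by the alkene's methyl group here, and not by its ether group. For the cost of reaching the saddle point, the calculation assigns 17.1 kcal/mol of electronic energy to distort partner A into its transition-state shape at B3LYP-D3(BJ)/def2-SVP in the gas phase. Beside it stands 12.6 kcal/mol of electronic energy to distort partner B into its transition-state shape at B3LYP-D3(BJ)/def2-SVP in the gas phase. Against this distortion stands an electronic interaction energy of -23.6 kcal/mol between the two distorted partners at the transition state at B3LYP-D3(BJ)/def2-SVP in the gas phase. For the whole step there is a reaction energy in electronic energy between the minima at the two ends of the path at ωB97M-V/def2-TZVP//B3LYP-D3(BJ)/def2-SVP in the gas phase that comes to -29.8 kcal/mol. From the separated molecules the climb appears as a barrier in electronic energy above the separated molecules at B3LYP-D3(BJ)/def2-SVP in the gas phase that comes to 6.2 kcal/mol. From the complex the calculation gives a barrier in electronic energy above the complex of the two partners at ωB97M-V/def2-TZVP//B3LYP-D3(BJ)/def2-SVP in the gas phase that comes to 21.4 kcal/mol. The blind forecast of 13.0 kcal/mol for the barrier in electronic energy above the complex of the two partners at ωB97M-V/def2-TZVP//B3LYP-D3(BJ)/def2-SVP in the gas phase came out 8.4 kcal/mol too low.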